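`C/[C:2](C1OCCO1)=[S+:6]\[O-:7].O=C[CH:4]=[CH2:3]>>C[C@@:2]1(C2OCCO2)[S:6][O:7][C@H:4](C=O)[CH2:3]1`

`C/[C:2](C1OCCO1)=[S+:6]\[O-:7].FC(F)(F)[CH:4]=[CH2:3]>>C[C@@:2]1(C2OCCO2)[S:6][O:7][C@H:4](C(F)(F)F)[CH2:3]1`

Read from left to right, both reactions drawn here are of one class: each is a 1,3-dipolar cycloaddition of a sulfine (a thiocarbonyl oxide) to an alkene.

The single change between the two drawings is the group on C4: a formyl group in the formyl member, a trifluoromethyl group in the trifluoromethyl member. Everything else is identical, so one sulfine serves both. That sulfine carries a carbon-sulfur double bond, C2-S6, with a positive charge drawn on S6 and a negative charge on O7. Its carbon, C2, bears a methyl group and a cyclic acetal, a five-membered ring with two oxygens, which takes no part in the bond changes. The partner is a terminal alkene, C3-C4, with C3 as the bare methylene end and C4 as the carbon holding the varied group. In the formyl member that alkene is acrolein. In both members, two new bonds form: C2-C3 joins the sulfine carbon to the methylene end, and O7-C4 joins the sulfine oxygen to the substituted alkene carbon. No bond breaks outright as drawn; C2-S6 drops to a single bond and C3-C4 drops to a single bond. The varied group sits directly on a reacting atom: C4 is one end of the alkene and takes up the new bond to O7. Each product is a neutral five-membered ring running C2, C3, C4, O7, S6, with sulfur and oxygen bonded to each other. C2 keeps its methyl group and acetal, and C4 keeps its formyl or trifluoromethyl group.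

Which barrier is the lower is said only for gaps over 1.0 kcal/mol; the kind of energy and the medium stay the same throughout: electronic energy, in the gas phase; both members' barriers are counted from the separated molecules; each structure is the one optimised at B3LYP-D3(BJ)/def2-SVP, whatever the level of its energy.

At B3LYP/def2-SVP one finds a barrier of 19.1 kcal/mol for the formyl member and of 20.9 kcal/mol for the trifluoromethyl member; between the two lies a gap of 1.8 kcal/mol, the formyl member being the lower.

The formyl member's barrier stands at 10.1 kcal/mol and the trifluoromethyl member's at 11.6 kcal/mol at B3LYP-D3(BJ)/def2-SVP: the two lie 1.5 kcal/mol apart, and the formyl member has the lower barrier.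

Going from B3LYP/def2-SVP to B3LYP-D3(BJ)/def2-SVP, the barrier of the formyl member moves by -9.0 kcal/mol, that of the trifluoromethyl member by -9.3 kcal/mol; the gap, the trifluoromethyl member's barrier less the formyl member's, goes from +1.8 kcal/mol to +1.5 kcal/mol: a move of 0.3 kcal/mol.

Over 436 counted pairs, made of 356 reactions of this class, the median size of a barrier's move is 10.2 kcal/mol, that of a gap's move 0.6 kcal/mol; 1.1 kcal/mol or less is the move of eight gaps in ten; of the 280 pairs whose gap is called at B3LYP/def2-SVP, the order at B3LYP-D3(BJ)/def2-SVP is the same in 250, the reverse in none and too close to call in 30; the count takes in this pair too.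

With a further pair of the class in view, the gap at B3LYP/def2-SVP carries over to B3LYP-D3(BJ)/def2-SVP as it is, within 1.1 kcal/mol in eight cases of ten; a single barrier is another matter: its median move, 10.2 kcal/mol, is at least twice the gap's, 0.6 kcal/mol; how true either level is lies outside these numbers.

Here the gap moves by 0.3 kcal/mol, which is within the allowance of 1.1 kcal/mol; the pair's order holds: the formyl member has the lower barrier at B3LYP/def2-SVP and at B3LYP-D3(BJ)/def2-SVP.

How often such an estimate holds was counted on some computed cases of the class; for further cases it may hold less often.

The def2-SVP basis is too small for the bonds of oxidised sulfur. On the same geometries the more reliable ωB97M-V/def2-TZVP gives barriers of 21.6 kcal/mol for the formyl member and 23.0 kcal/mol for the trifluoromethyl member.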